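Begin at the reactant end, where the two partners lie side by side and every bond is still as drawn. One partner is `C/[N+:2]([CH2-:8])=[CH:4]/C#N`. Its nitrogen N2 carries the formal positive charge, a methyl group, the methylene carbon C8 with the formal negative charge, and a double bond to C4, which bears a cyano group. The other partner is `FC(F)(F)[C:7]#[CH:1]`, an alkyne whose C7 holds the trifluoromethyl group and whose C1 holds a hydrogen. The product is `C[N:2]1[CH2:8][C:7](C(F)(F)F)=[CH:1][C@H:4]1C#N`, a five-membered ring.

What has to happen for that ring to close? Reading the structures, C4-C1 forms and C8-C7 forms. The triple bond C1-C7 is drawn as a double bond in the product, and the double bond N2-C4 as a single bond, with the formal charges gone. No bond of either partner is broken outright. That is all the drawings tell, and a sceptic has to ask for the rest. Where do the four carbon atoms stand at the start of the stretch in which the bonds change? How high is the energy there? Where does the transition state lie, and how high is it? Do the two new bonds go through one stage or through several, and how do they compare at the top?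

Each of these questions needs a yardstick. For the bonds, the charges are IAO charges and the bond orders are of Wiberg's kind, in the IAO basis. For the energies, energies are given in electronic energy at B3LYP-D3(BJ)/def2-SVP in the gas phase, unless something else is named, and a barrier is counted from the complex of the two partners.

Now to the start of the stretch. The things to look at are the two gaps between the partners, from C4 to C1 and from C8 to C7. The calculation finds that at 2% of the stretch of the path in which the bonds change the electronic energy at B3LYP-D3(BJ)/def2-SVP in the gas phase is 2.2 kcal/mol above the complex of the two partners, with C4-C1 at 2.87 Å (bond order 0.06), C8-C7 at 2.81 Å (0.06).

Next question: where on the way does the top come? In the computed path, the transition state lies at 31% of the stretch of the path in which the bonds change. What does that position mean in terms of the bonds themselves? Here judged by how far the bond changes have come, the transition state is early. And does one of the two gaps close with an advantage at that point? By the computed bond orders, C8-C7 and C4-C1 are about equally far along at the transition state.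

Is there a resting place anywhere between the partners and the ring, or a second episode of bond change? As for the form of the profile, the path has a single stage.

Beyond the top, the same two distances are worth a second look, along with the energy. Further on, at 50% of the stretch of the path in which the bonds change the electronic energy at B3LYP-D3(BJ)/def2-SVP in the gas phase is 0.9 kcal/mol below the complex of the two partners, with C4-C1 at 2.32 Å (bond order 0.42), C8-C7 at 2.11 Å (0.49). The reader can set these values beside those from the start of the stretch.

That leaves the height of the top. For the geometry's own method the climb comes out as a 4.1 kcal/mol barrier in electronic energy above the complex of the two partners at B3LYP-D3(BJ)/def2-SVP in the gas phase. A sceptic asks at once what a second method makes of the same structures, and the answer is a 4.6 kcal/mol barrier in electronic energy above the complex of the two partners at ωB97M-V/def2-TZVP//B3LYP-D3(BJ)/def2-SVP in the gas phase.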